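`CC1=N[C@H](C)[N@@+:1]2(C)[CH-:6][C@@H:5]12`

Start with the bonds at stake, N1-C5 and C6-C5, and read them off this reaction: `CC1=N[C@H](C)[N@@+:1]2(C)[CH-:6][C@@H:5]12>>CC1=NC(C)[N:1](C)[CH:6]=[CH:5]1`. A carbon-nitrogen bond breaks and a carbon-carbon single bond becomes a double bond: this pattern the step shares with the other members of its class, steps that start from one molecule, all from a public data set, all recomputed at one level. Membership goes by the changing bonds and by which of them share an atom, not by what else the molecule bears; the largest member has 10 non-hydrogen atoms.

What is the reactant? You have two fused rings that share the N1-C5 bond. One is a three-membered ring of N1, C5 and C6. The other is a five-membered ring. Counted from N1, its atoms are a carbon bearing a methyl group and one hydrogen, a ring nitrogen, a carbon bearing a methyl group and double-bonded to that nitrogen, and C5. N1 has four bonds, one of them to its own methyl group, and carries the formal positive charge. C6 bears one hydrogen and the formal negative charge. C5 bears one hydrogen. The molecule as a whole is neutral.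

What has to happen? N1-C5, the bond shared by the two rings, breaks. C6-C5 rises to a double bond. And what is new in the product? It has one six-membered ring with two nitrogens, in which C6 stands between N1 and C5. N1 now bears its methyl group and no formal charge, and C6 bears one hydrogen and no formal charge.

B3LYP-D3(BJ)/def2-SVP for energies, geometries and harmonic frequencies alike, an ideal gas at 298.15 K and 1 atm; in this class one molecule passes through the saddle point, and barriers count from the minimum at the reactant end of the path. From electronic to Gibbs free energy a barrier adds three changes: zero-point energy, thermal enthalpy, and entropy times minus the temperature. This step's barrier goes from 15.9 kcal/mol in electronic energy to 14.1 kcal/mol in free energy: by -1.8 kcal/mol. The entropy term alone comes to -0.2 kcal/mol: a single molecule keeps its translation and nearly all its rotation on the way to the saddle point. Over 74 counted steps of the class: a median correction of -1.0 kcal/mol, -1.6 kcal/mol to -0.5 kcal/mol for four in five; this step's correction lies under that range. The rule to carry over: electronic barrier less 1.0 kcal/mol gives the barrier in free energy, within 0.6 kcal/mol for at least four in five counted steps. Checked on this step itself: 14.9 kcal/mol from the rule, 14.1 kcal/mol from the calculation, a distance of 0.8 kcal/mol, outside the margin.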